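`COC(=O)[C:8]1=[C:6](c2ccccc2)[CH2:7][N:4]=[N:1][CH2:3]1`

Two substituents stand beside the reacting atoms: a phenyl group on C6 and a methyl ester group on C8, and these two ring carbons are joined by the ring's carbon-carbon double bond. The reaction as drawn is `COC(=O)[C:8]1=[C:6](c2ccccc2)[CH2:7][N:4]=[N:1][CH2:3]1>>COC(=O)[C:8]([C:6](c1ccccc1)=[CH2:7])=[CH2:3].[N:4]#[N:1]`. As drawn, from left to right, this step is a retro-Diels-Alder loss of dinitrogen from a 3,6-dihydropyridazine to a diene. The reactant side holds one molecule, a six-membered ring of four carbon atoms and two nitrogen atoms. The nitrogen atoms N1 and N4 form a double bond within this ring, and each is tied to a methylene carbon: N4 to C7 and N1 to C3. The product side holds two molecules. One is an open-chain diene with the phenyl group and the ester group on its two inner carbons, C6 and C8, and with C7 and C3 as its methylene ends. The other is dinitrogen, built from N1 and N4, with no bond to any carbon. Two bonds break, C7-N4 and C3-N1, and these two breaks open the ring. No bond joins a new pair of atoms: each bond of the product side links atoms already bonded in the reactant. C7-C6 rises to a double bond, and C8-C3 rises to a double bond. C6-C8 drops to a single bond, which links the two alkene units of the diene. N1-N4, drawn double in the ring, is drawn triple in dinitrogen. Everything here is at B3LYP-D3(BJ)/def2-SVP in the gas phase, the geometries and harmonic frequencies too; both reaction energies are taken between the separate, relaxed molecules of the two sides, the reactant side's energy being taken off the product side's; throughout this class one molecule becomes two; each species counts as an ideal gas at 1 atm, 298.15 K. This step has an electronic reaction energy of -28.7 kcal/mol; in free energy it stands at -43.3 kcal/mol: a correction of -14.6 kcal/mol. By itself the entropy term is -12.1 kcal/mol: each of the two products has translation and rotation of its own, where the one reactant had a single share; zero-point energy and thermal enthalpy make up the other -2.5 kcal/mol of the correction. Leaving the class aside and counting all 8,144 computed steps in which one molecule becomes two, none larger than 24 non-hydrogen atoms, the median of the corrections is -15.1 kcal/mol and four in five fall between -17.1 kcal/mol and -13.3 kcal/mol; for a step whose class is not counted, that gives: electronic reaction energy less 15.1 kcal/mol, margin 2.0 kcal/mol. The margin is too narrow for some kinds of splitting, though, which take off about 18 kcal/mol. The 345 steps counted for this class have their median correction at -14.8 kcal/mol, and four in five of the corrections lie between -15.4 kcal/mol and -14.1 kcal/mol; the step told here stands inside that range. The class's rule gives a further step's reaction energy in free energy as its electronic reaction energy less 14.8 kcal/mol, give or take 0.7 kcal/mol, as far as that range reaches from the median; what the margin covers is the correction's spread, not the error of a reaction energy. On this step, by the count of molecules alone, -28.7 kcal/mol less 15.1 kcal/mol gives -43.8 kcal/mol, 0.5 kcal/mol from the computed -43.3 kcal/mol: inside the count's margin of 2.0 kcal/mol. With the class known, -28.7 kcal/mol less 14.8 kcal/mol comes to -43.5 kcal/mol, which leaves 0.2 kcal/mol to the computed -43.3 kcal/mol, inside the class's margin of 0.7 kcal/mol; on this step the class's rule is the closer of the two. This step's electronic reaction energy is better taken from ωB97M-V/def2-TZVP, which on the same geometries gives -35.4 kcal/mol.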